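The forecaster could see the drawn structures, the bonds that change, the level and the medium, and it could see no number of the calculation. Everything it said about height and shape had to come from the drawing.

What does the drawing hold? The step is `C1CC(/[N:8]=[CH:5]/[CH:7]=[CH:6]\[CH3:3])C1>>C1CC([NH:8]/[CH:5]=[CH:7]\[CH:6]=[CH2:3])C1`. In the reactant, C3 is a methyl carbon attached to C6. C6 is double-bonded to C7, C7 is joined to C5, and C5 is double-bonded to N8. N8 bears a cyclobutane ring of four carbons, and that ring takes no part in the drawn bond changes.

Which bonds change? H3-C3 breaks and H3-N8 forms. Along the chain, C5-N8 drops to a single bond, C7-C5 rises to a double bond, C6-C7 drops to a single bond and C3-C6 rises to a double bond. The product has the former H3 on N8, and its chain ends in a methylene group at C3.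

The step drawn here, read from left to right, is a [1,5] sigmatropic shift of hydrogen from a methyl group, cis to the imine carbon and facing the lone pair of nitrogen, to the nitrogen of a 1-azadiene, giving a dienamine.

What did the forecaster make of this? The forecaster reasoned that the hydrogen would have to be stretched from a saturated carbon while its new bond was only partly made. It thought that this should be a demanding motion. The forecaster argued that nitrogen as the receiving atom should help a little. Its lone pair and electronegativity should favour the partly transferred hydrogen, and the enamine nitrogen would be conjugated with the chain.

What about the balance of the whole step? The forecaster judged the change from imine to enamine to be close to thermoneutral, with a carbon-nitrogen double bond traded for a carbon-carbon double bond. From that it concluded that the transition state should be central. The forecaster pictured the breaking bond and the forming bond both stretched at that point, and it guessed a length for each. It also guessed a height for the barrier from the same reasoning.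

What does the saddle point look like in the calculation? The optimised structure has a single imaginary frequency of 1821i cm-1, and the path has a single stage.

How long is the bond that breaks? The methyl carbon starts with an H3-C3 distance of 1.10 Å at the reactant end of the path. The saddle point has an H3-C3 distance of 1.40 Å at the transition state. The forecast of 1.40 Å for H3-C3 is exactly the calculated value and counts as a hit.

And the bond that forms? The path ends with an H3-N8 distance of 1.02 Å at the product end of the path, and the saddle point has an H3-N8 distance of 1.33 Å at the transition state. The forecast of 1.35 Å for H3-N8 is 0.02 Å longer than the calculated value and counts as a hit.

Now the energies. What follows is electronic energy at ωB97M-V/def2-TZVP on geometries from B3LYP-D3(BJ)/def2-SVP in the gas phase, with each barrier counted from the reactant at its lowest located minimum, wherever nothing else is named. The step as a whole comes with a reaction energy of 3.9 kcal/mol in electronic energy between the reactant and the product, each at its lowest located minimum at ωB97M-V/def2-TZVP//B3LYP-D3(BJ)/def2-SVP in the gas phase.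

Does the medium around the molecule shift the climb? At B3LYP-D3(BJ)/def2-SVP, in electronic energy, a conductor-like polarizable continuum model of acetonitrile in place of the gas phase raises the barrier, counted from the reactant at its lowest located minimum, by 1.3 kcal/mol. At B3LYP-D3(BJ)/def2-SVP, in electronic energy, a conductor-like polarizable continuum model of toluene in place of the gas phase moves the barrier, counted from the reactant at its lowest located minimum, by 0.7 kcal/mol: the two values count as about the same.

How high is the climb in the gas phase, and how much does the method matter? In the calculation, one set of structures, the saddle point and the minima on both sides as optimised at B3LYP-D3(BJ)/def2-SVP, gives a barrier in electronic energy above the reactant at its lowest located minimum in the gas phase of 27.0 kcal/mol at B3LYP-D3(BJ)/def2-SVP, 32.3 kcal/mol at M06-2X/6-31G(d), 30.8 kcal/mol at M06-2X/def2-TZVP, 30.6 kcal/mol at ωB97X-D/def2-TZVP and 31.2 kcal/mol at ωB97M-V/def2-TZVP. The blind forecast of 31.0 kcal/mol for the barrier in electronic energy above the reactant at its lowest located minimum at ωB97M-V/def2-TZVP//B3LYP-D3(BJ)/def2-SVP in the gas phase lies 0.2 kcal/mol under the calculated value and counts as a hit.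

How far has each bond come at the saddle point? The charges are IAO charges and the bond orders are of Wiberg's kind, in the IAO basis, at B3LYP-D3(BJ)/def2-SVP. The two bonds to the migrating hydrogen appear as H3-N8 with a bond order of 0.44 at the transition state and H3-C3 with a bond order of 0.44. The chain has C3-C6 with a bond order of 1.35 and C7-C5 with a bond order of 1.33. Beside them stand C6-C7 with a bond order of 1.49 and C5-N8 with a bond order of 1.53.

Measured against the two ends of the path, H3-N8 stands at 49% of its change in bond order, and H3-C3 stands at 53% of its change in bond order. On average the two forming and breaking bonds stand at 51% of their change in bond order, with a synchronicity of 0.96 at the transition state. The motion over the saddle point shares out in a like way: of the stretching of the two forming and breaking bonds in the imaginary mode, H3-N8 makes up 53%.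

On the overall look of the transition state: the blind forecast that the transition state would be central holds: this is a central transition state.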